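`C[c:8]1oc(=O)[cH:6][cH:2][cH:4]1.OC[C:3]#[CH:1]`

Notes to self on this step. Start with the groups: C8 of the pyrone carries the methyl group and sits next to the ring oxygen, C6 sits next to the lactone carbonyl carbon, C3 of the alkyne carries the hydroxymethyl group, and C1 carries only hydrogen. The step as drawn: `C[c:8]1oc(=O)[cH:6][cH:2][cH:4]1.OC[C:3]#[CH:1]>>C[C@@:8]12OC(=O)[C@@H:6]([CH:2]=[CH:4]1)[CH:1]=[C:3]2CO`. The step drawn here, read from left to right, is a Diels-Alder reaction of a 2-pyrone with an alkyne. Two bonds must form, C6-C1 and C8-C3. C2-C4 rises to a double bond, C6-C2 and C4-C8 each drop to a single bond, and C1-C3 drops from a triple to a double bond.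

From the structures one would expect the pyrone to be a reluctant diene that must give up its delocalization through the ring oxygen and the ester group. The forecaster reasoned that the hydroxymethyl group would leave the alkyne unactivated in either direction. The forecaster judged the alkyne a stiffer partner than an alkene. The methyl group on C8 should add some hindrance at the carbon that must bond to C3. For the reaction energy, the forecaster expected the exchange of pi bonds for new bonds to release plenty of energy. It reasoned that the lost pyrone delocalization and the price of the bridged bicyclic lactone would eat into that gain.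

What follows is electronic energy at ωB97M-V/def2-TZVP on geometries from B3LYP-D3(BJ)/def2-SVP in the gas phase wherever nothing else is named, with each barrier counted from the separated molecules. The calculation places the saddle point at a 23.1 kcal/mol barrier in electronic energy above the separated molecules at ωB97M-V/def2-TZVP//B3LYP-D3(BJ)/def2-SVP in the gas phase. The blind forecast of 27.0 kcal/mol for the barrier in electronic energy above the separated molecules at ωB97M-V/def2-TZVP//B3LYP-D3(BJ)/def2-SVP in the gas phase lies 3.9 kcal/mol over the calculated value.

Now the kind of energy, one step at a time. Zero-point energy comes in first, with a 24.4 kcal/mol barrier in electronic energy with zero-point energy above the separated molecules at ωB97M-V/def2-TZVP//B3LYP-D3(BJ)/def2-SVP in the gas phase. Enthalpy gives a 23.6 kcal/mol barrier in enthalpy above the separated molecules at ωB97M-V/def2-TZVP//B3LYP-D3(BJ)/def2-SVP in the gas phase. Free energy brings a 37.8 kcal/mol barrier in free energy (harmonic, 1 atm) above the separated molecules at ωB97M-V/def2-TZVP//B3LYP-D3(BJ)/def2-SVP in the gas phase. The treatment of low modes gives a 38.0 kcal/mol barrier in free energy (low modes after Grimme, 1 atm) above the separated molecules at ωB97M-V/def2-TZVP//B3LYP-D3(BJ)/def2-SVP in the gas phase. The standard state of a free energy for dissolved species is the reference concentration at which each species is counted. On that footing the figure is a 35.9 kcal/mol barrier in free energy (harmonic, 1 M) above the separated molecules at ωB97M-V/def2-TZVP//B3LYP-D3(BJ)/def2-SVP in the gas phase. With the low modes treated as well, it is a 36.2 kcal/mol barrier in free energy (low modes after Grimme, 1 M) above the separated molecules at ωB97M-V/def2-TZVP//B3LYP-D3(BJ)/def2-SVP in the gas phase.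

How far does the level of theory move the barrier? On the geometries optimised at B3LYP-D3(BJ)/def2-SVP, the saddle point's and those of the minima on both sides, the barrier in electronic energy above the separated molecules in the gas phase comes to 17.9 kcal/mol at B3LYP-D3(BJ)/def2-SVP, 27.9 kcal/mol at B3LYP/6-31G(d), 21.1 kcal/mol at M06-2X/6-311+G(d,p), 19.4 kcal/mol at M06-2X/6-31G(d) and 23.1 kcal/mol at ωB97M-V/def2-TZVP. Taking the shifts one at a time, set against B3LYP-D3(BJ)/def2-SVP, B3LYP/6-31G(d)//B3LYP-D3(BJ)/def2-SVP raises the barrier, counted from the separated molecules, by 10.0 kcal/mol, both in electronic energy in the gas phase. Likewise, set against B3LYP-D3(BJ)/def2-SVP, M06-2X/6-311+G(d,p)//B3LYP-D3(BJ)/def2-SVP raises the barrier, counted from the separated molecules, by 3.2 kcal/mol, both in electronic energy in the gas phase. Finally, set against B3LYP-D3(BJ)/def2-SVP, M06-2X/6-31G(d)//B3LYP-D3(BJ)/def2-SVP raises the barrier, counted from the separated molecules, by 1.5 kcal/mol, both in electronic energy in the gas phase.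

Now where the step leads. The path closes with a -32.8 kcal/mol reaction energy in electronic energy between the minima at the two ends of the path at ωB97M-V/def2-TZVP//B3LYP-D3(BJ)/def2-SVP in the gas phase. The geometry's own level has a -28.3 kcal/mol reaction energy in electronic energy between the minima at the two ends of the path at B3LYP-D3(BJ)/def2-SVP in the gas phase. The separated species give a -38.9 kcal/mol reaction energy in electronic energy between the separate, relaxed molecules of the two sides at ωB97M-V/def2-TZVP//B3LYP-D3(BJ)/def2-SVP in the gas phase. The blind forecast of -20.0 kcal/mol for the reaction energy in electronic energy between the separate, relaxed molecules of the two sides at ωB97M-V/def2-TZVP//B3LYP-D3(BJ)/def2-SVP in the gas phase lies 18.9 kcal/mol over the calculated value.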